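Student: How high is the barrier when the dimethylamino group of `CN(C)C(=O)C#CN` moves over to the far alkyne carbon, and what does the transition state look like?

Let us start with what a forecaster had in hand before any number existed. It could see the two drawn structures, `C[N:5](C)[C:6](=O)[C:9]#[C:7]N` and `C[N:5](C)[C:7](N)=[C:9]=[C:6]=O`, and it was told which bonds change, at what level and in what medium the answer was wanted. It could not see an energy, a length or a bond order. From the drawings anyone can read the following. N5 carries two methyl groups and is bonded to the carbonyl carbon C6. C6 is bonded to C9, and C9 is joined by a triple bond to C7, which bears an amino group. In the product N5 sits on C7, and the chain from C7 through C9 and C6 to oxygen is drawn with double bonds throughout. N5-C7 forms and N5-C6 breaks. The reacting atoms N5, C6, C9 and C7 make a ring of four atoms at the transition state.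

Now the reasoning. The forecaster reasoned that the amino group on C7 should push electrons into the triple bond, and that C7 would then be the end that wants a nucleophile. It reasoned that the lone pair of N5 could be shared between the two carbons at the crossing point, which should ease the migration. Against this, the forecaster argued that a ring of four atoms and the breaking of an amide bond with partial double-bond character would cost energy. It expected the product to be about as stable as the reactant. The forecaster concluded that the barrier should be considerable without being extreme. The forecaster pictured the nitrogen placed evenly between two alike carbons, so it expected a central transition state. Both distances from nitrogen were expected to be stretched about equally beyond a single bond while still bonding.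

On to the calculation, geometry to begin with. The new bond starts from nothing, and the optimised saddle point has N5-C7 at 1.88 Å at the transition state. The forecast of 1.97 Å for N5-C7 was 0.09 Å too long, which counts as a hit. The old bond begins as N5-C6 at 1.38 Å at the reactant end of the path, and the saddle point shows N5-C6 at 1.57 Å at the transition state. For this distance, the forecast of 1.95 Å for N5-C6 was 0.38 Å too long.

How far have the two bonds come in terms of bonding? A convention is needed here: charges are IAO charges and bond orders are Wiberg bond orders in the IAO basis, at B3LYP-D3(BJ)/def2-SVP. By that measure N5-C7 has made 37% of its change in bond order at the transition state, and N5-C6 has made 35% of its change in bond order. The same analysis assigns a synchronicity of 0.97 at the transition state. On average the two forming and breaking bonds stand at 36% of their change in bond order at the transition state. As to where the saddle point lies on the path, the blind forecast that the transition state would be central does not hold: the saddle point is early.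

The energies come next, and they too need a convention: barriers are counted from the minimum at the reactant end of the path; unless something else is named they are given in electronic energy, in the gas phase, at M06-2X/def2-TZVP//B3LYP-D3(BJ)/def2-SVP. Between the two ends of the path the calculation finds a reaction energy of -5.8 kcal/mol in electronic energy between the minima at the two ends of the path at M06-2X/def2-TZVP//B3LYP-D3(BJ)/def2-SVP in the gas phase. At this level the product is more stable, relative to the reactant, than the forecaster expected. One other functional on the same geometries yields a 53.3 kcal/mol barrier in electronic energy above the minimum at the reactant end of the path at ωB97M-V/def2-TZVP//B3LYP-D3(BJ)/def2-SVP in the gas phase. The climb you asked about comes out as a 56.7 kcal/mol barrier in electronic energy above the minimum at the reactant end of the path at M06-2X/def2-TZVP//B3LYP-D3(BJ)/def2-SVP in the gas phase. Set against that number, the blind forecast of 32.0 kcal/mol for the barrier in electronic energy above the minimum at the reactant end of the path at M06-2X/def2-TZVP//B3LYP-D3(BJ)/def2-SVP in the gas phase was 24.7 kcal/mol too low.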